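`COC[C:2]1=[C:5](C)[C:3](=O)[C:10](=[O:7])[N:8]1C`

The two structures differ at one position: the group on C2 is methoxymethyl in `COC[C:2]1=[C:5](C)[C:3](=O)[C:10](=[O:7])[N:8]1C` and methoxy in `CO[C:2]1=[C:5](C)[C:3](=[O:9])[C:10](=[O:7])[N:8]1C`. Everything else is shared. Each molecule is drawn with a ring of five atoms that bears two adjacent carbonyl groups and two methyl groups. In each reaction N8-C10 and C10-C3 break, and C10 departs with O7 as `[C-]#[O+]`, leaving the open chain `C/[N:8]=[C:2](\COC)[C:5](C)=[C:3]=O` or `C/[N:8]=[C:2](\OC)[C:5](C)=[C:3]=[O:9]`. In the same step N8-C2 rises to a double bond, C5-C2 drops to a single bond, C3-C5 rises to a double bond and C10-O7 rises to a triple bond.

The varied group stands on C2, an atom that gains and loses no neighbour in the reaction, though two of its ring bonds change order. C2 is bonded directly to N8, one end of a breaking bond, and C5 links C2 to C3, one end of the other. What does exchanging one group for the other do to the height of the step? Does anything at the transition state differ between the two members, and if so, on which atoms?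

Unless something else is named, an energy here is an electronic energy at ωB97M-V/def2-TZVP on geometries from B3LYP-D3(BJ)/def2-SVP in the gas phase, and a barrier is counted from the reactant at its lowest located minimum. In the calculation, from the methoxy member to the methoxymethyl member the barrier in electronic energy above the reactant at its lowest located minimum at ωB97M-V/def2-TZVP//B3LYP-D3(BJ)/def2-SVP in the gas phase goes up by 2.7 kcal/mol, from 46.5 kcal/mol to 49.2 kcal/mol. Set beside this, the barrier in electronic energy above the reactant at its lowest located minimum at B3LYP-D3(BJ)/def2-SVP in the gas phase for the methoxy member, 49.2 kcal/mol, is lower than that for the methoxymethyl member, 51.9 kcal/mol.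

Now the transition state of each member, taken one bond at a time. Charges are IAO charges and bond orders are Wiberg bond orders in the IAO basis, at B3LYP-D3(BJ)/def2-SVP. The transition state is late in both members. The bond to ask about at the start is N8-C10, with N8 bonded to C2. Then comes C10-C3, whose end C3 is joined to C2 through C5. How far has each of them come in each member, and what charge do C10 and C3 carry? The calculation finds that the two members are about the same in the share of its change in bond order that N8-C10 has made, the share of its change in bond order that C10-C3 has made, the charge on C10 and the charge on C3, all at the transition state.

Where does each step end? Each member arrives at two separate molecules, the open chain that carries the varied group and the departed `[C-]#[O+]`. For this overall change, the reaction energy in electronic energy between the separate, relaxed molecules of the two sides at ωB97M-V/def2-TZVP//B3LYP-D3(BJ)/def2-SVP in the gas phase for the methoxy member, 32.0 kcal/mol, is lower than that for the methoxymethyl member, 33.8 kcal/mol.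

Back at the transition state, one reacting atom is still to be examined: N8, the neighbour of C2 that is parting from C10. The charge on N8 at the transition state of the methoxymethyl member, -0.23 e, is more positive than that at the transition state of the methoxy member, -0.30 e. Does the charge on N8 go along with the barrier in this pair?

In this pair the lower barrier in electronic energy above the reactant at its lowest located minimum at ωB97M-V/def2-TZVP//B3LYP-D3(BJ)/def2-SVP in the gas phase goes with the more negative charge on N8 at the transition state.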